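I start with what is drawn. The oxazol-2-yl member runs as `c1coc([C:4](=[O:3])[SiH3:9])n1>>c1coc([C:4][O:3][SiH3:9])n1`. The 2-chlorophenyl member runs as `Clc1ccccc1[C:4](=[O:3])[SiH3:9]>>Clc1ccccc1[C:4][O:3][SiH3:9]`. In both, C4 carries O3, the silyl group and a ring. Si9-O3 forms. Si9-C4 breaks. The silyl group moves from C4 to O3 in the same step. Now I fix where the one change sits. The varied group stands directly on C4, at one end of the breaking bond. In one member it is a five-membered ring, with oxygen and nitrogen flanking the attachment carbon. In the other it is a benzene ring, with chlorine on the carbon next to the attachment point.

The forecaster pictured negative charge building up on C4 as the silicon bridged C4 and O3. It reasoned that a group accepting that charge would lower the barrier. The forecaster judged the oxazol-2-yl ring a strong acceptor. It thought the ring nitrogen could donate into the migrating silicon. The forecaster expected only a modest inductive pull from the ortho chlorine. It thought the chlorine would twist the carbonyl out of the ring plane. The forecaster concluded that the oxazol-2-yl member would have the lower barrier by a clear margin.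

Barriers are counted from the reactant at its lowest located minimum; unless something else is named they are given in electronic energy, in the gas phase, at ωB97M-V/def2-TZVP//B3LYP-D3(BJ)/def2-SVP. The blind forecast that the oxazol-2-yl member would have the lower barrier does not hold: the barrier in electronic energy above the reactant at its lowest located minimum at ωB97M-V/def2-TZVP//B3LYP-D3(BJ)/def2-SVP in the gas phase for the oxazol-2-yl member, 33.5 kcal/mol, is higher than that for the 2-chlorophenyl member, 28.3 kcal/mol. On the size of the gap, the blind forecast of 4.0 kcal/mol for the gap by which the oxazol-2-yl member would lie below the other, both barriers taken in electronic energy above the reactant at its lowest located minimum at ωB97M-V/def2-TZVP//B3LYP-D3(BJ)/def2-SVP in the gas phase, came out 9.2 kcal/mol too large. I take this as my fixed point: the barrier in electronic energy above the reactant at its lowest located minimum at ωB97M-V/def2-TZVP//B3LYP-D3(BJ)/def2-SVP in the gas phase of the 2-chlorophenyl member lies 5.2 kcal/mol below that of the oxazol-2-yl member.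

Now I open each transition state. By bond order is meant the Wiberg bond order in the IAO basis, at B3LYP-D3(BJ)/def2-SVP. The varied group stands on C4. The bond to ask about now is Si9-C4. In the calculation, the share of its change in bond order that Si9-C4 has made at the transition state of the oxazol-2-yl member, 43%, is smaller than that at the transition state of the 2-chlorophenyl member, 59%. Then I go to the other end of the migration, at O3. The bond there is Si9-O3. The computed structures give this: the share of its change in bond order that Si9-O3 has made at the transition state of the 2-chlorophenyl member, 71%, is larger than that at the transition state of the oxazol-2-yl member, 55%. I commit to a place on the path for each member. The transition state of the oxazol-2-yl member is central, and the transition state of the 2-chlorophenyl member is late.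

How evenly do the two bonds change? The synchronicity at the transition state of the oxazol-2-yl member, 0.88, and that at the transition state of the 2-chlorophenyl member, 0.91, are about the same. Where does the step end? I look at both sides of the reaction. The reaction energy in electronic energy between the separate, relaxed molecules of the two sides at ωB97M-V/def2-TZVP//B3LYP-D3(BJ)/def2-SVP in the gas phase for the 2-chlorophenyl member, 26.9 kcal/mol, is lower than that for the oxazol-2-yl member, 28.7 kcal/mol. I also want the barriers at the level that made the geometries. The barrier in electronic energy above the reactant at its lowest located minimum at B3LYP-D3(BJ)/def2-SVP in the gas phase for the oxazol-2-yl member, 39.4 kcal/mol, is higher than that for the 2-chlorophenyl member, 35.2 kcal/mol.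

One quantity remains for me. The mean share of their change in bond order that the two forming and breaking bonds have made at the transition state of the 2-chlorophenyl member, 65%, is larger than that at the transition state of the oxazol-2-yl member, 49%. Does this mean share go along with the barrier?

In this pair the lower barrier in electronic energy above the reactant at its lowest located minimum at ωB97M-V/def2-TZVP//B3LYP-D3(BJ)/def2-SVP in the gas phase goes with the larger mean share of their change in bond order that the two forming and breaking bonds have made at the transition state.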